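Student: How high is the barrier of this step, and which of the numbers quoted for it deserves the name?

Tutor: Let us begin with the drawing: `O=[N+]([O-])c1cccc(/[CH:2]=[CH:3]/[CH2:8][O:5][C:4](C(F)(F)F)=[NH:9])c1>>O=[N+]([O-])c1cccc([C@@H:2]([NH:9][C:4](C(F)(F)F)=[O:5])[CH:3]=[CH2:8])c1`. On the left, C2 carries the aromatic ring, which has a nitro group at a meta position, and C2 is double-bonded to C3. Next comes C8, a methylene end joined to O5. O5 is bound to C4, and C4 bears the trifluoromethyl group and a double bond to N9, which holds one hydrogen. Reading across to the right, the N9-C2 bond forms and the O5-C8 bond breaks. C4-O5 rises to a double bond and N9-C4 drops to a single bond. C8-C3 rises to a double bond and C3-C2 drops to a single bond. The reacting atoms form a ring of six atoms, a chair at the transition state.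

As drawn, from left to right, this step is a [3,3]-sigmatropic rearrangement of an allylic imidate to an amide (the Overman type).

From the structures alone, the forecaster reasoned that a carbon-oxygen double bond should more than repay the conjugation lost at the ring. It expected a step that releases energy. The forecaster thought that breaking a strong carbon-oxygen bond should cost a good deal. The forecaster reasoned that the nitro group should make C2 less nucleophilic and raise the barrier a little; it thought the trifluoromethyl group would lower the barrier by polarising the carbon-nitrogen double bond.

Now for the numbers: energies are given in electronic energy at ωB97M-V/def2-TZVP//B3LYP-D3(BJ)/def2-SVP in the gas phase and a barrier is counted from the reactant at its lowest located minimum, unless something else is named. The calculation finds a 36.9 kcal/mol barrier at ωB97M-V/def2-TZVP//B3LYP-D3(BJ)/def2-SVP in the gas phase, in electronic energy, above the reactant at its lowest located minimum.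

The blind forecast of 27.0 kcal/mol for the barrier in electronic energy above the reactant at its lowest located minimum at ωB97M-V/def2-TZVP//B3LYP-D3(BJ)/def2-SVP in the gas phase proved 9.9 kcal/mol too low.

That is the bare electronic figure, and we can walk from it through the other kinds of energy. The first step of the walk brings a 35.5 kcal/mol barrier at ωB97M-V/def2-TZVP//B3LYP-D3(BJ)/def2-SVP in the gas phase, in electronic energy with zero-point energy, above the reactant at its lowest located minimum.

The enthalpy of activation is the enthalpy of the transition state minus that of the reactant, which takes in vibrational, rotational and translational energy along with the pressure-volume term.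

Next stands a 35.1 kcal/mol barrier at ωB97M-V/def2-TZVP//B3LYP-D3(BJ)/def2-SVP in the gas phase, in enthalpy, above the reactant at its lowest located minimum. Free energy then brings a 37.2 kcal/mol barrier at ωB97M-V/def2-TZVP//B3LYP-D3(BJ)/def2-SVP in the gas phase, in free energy (harmonic, 1 atm), above the reactant at its lowest located minimum. A different treatment of the low modes gives a 36.5 kcal/mol barrier at ωB97M-V/def2-TZVP//B3LYP-D3(BJ)/def2-SVP in the gas phase, in free energy (low modes after Grimme, 1 atm), above the reactant at its lowest located minimum. For the standard state, the calculation has a 37.2 kcal/mol barrier at ωB97M-V/def2-TZVP//B3LYP-D3(BJ)/def2-SVP in the gas phase, in free energy (harmonic, 1 M), above the reactant at its lowest located minimum, and beside it a 36.5 kcal/mol barrier at ωB97M-V/def2-TZVP//B3LYP-D3(BJ)/def2-SVP in the gas phase, in free energy (low modes after Grimme, 1 M), above the reactant at its lowest located minimum.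

All of these belong to one saddle point, so each deserves the name once its kind of energy is stated.

Now to where the step leads. The path ends with a -12.0 kcal/mol reaction energy at B3LYP-D3(BJ)/def2-SVP in the gas phase, in electronic energy, between the minima at the two ends of the path. The calculation also has a -11.0 kcal/mol reaction energy at ωB97M-V/def2-TZVP//B3LYP-D3(BJ)/def2-SVP in the gas phase, in electronic energy, between the minima at the two ends of the path. The step further shows a -13.6 kcal/mol reaction energy at ωB97M-V/def2-TZVP//B3LYP-D3(BJ)/def2-SVP in the gas phase, in electronic energy, between the reactant and the product, each at its lowest located minimum.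

The blind forecast of -17.0 kcal/mol for the reaction energy in electronic energy between the reactant and the product, each at its lowest located minimum at ωB97M-V/def2-TZVP//B3LYP-D3(BJ)/def2-SVP in the gas phase proved 3.4 kcal/mol too low.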